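What can be said before any number is in hand? The reaction as drawn is `C/C=C(/C)C(=O)OCc1c(C(C)=O)c(O)c(OC)c2c1[C@@H](C)[C@@H]([OH:7])C=C2.CC(C)[C:3](=O)[n+:1]1ccc(N2CCCC2)cc1.CC(=O)[O-:5]>>C/C=C(/C)C(=O)OCc1c(C(C)=O)c(O)c(OC)c2c1[C@@H](C)[C@@H]([O:7][C:3](=O)C(C)C)C=C2.CC(=O)[OH:5].c1c[n:1]ccc1N1CCCC1`. C3 carries a doubly bonded oxygen and an isopropyl group, and its third neighbour is N1, the ring nitrogen of a pyridinium with the formal positive charge. A pyrrolidine ring sits on the pyridinium carbon opposite N1. O7 is the hydroxyl oxygen of the substrate and bears H7. Its ring carbon has a methyl-bearing ring carbon on one side and a carbon of a ring double bond on the other. O5 is an oxygen of the acetate, with the formal negative charge. O7-C3 forms and H7-O5 forms; C3-N1 breaks and O7-H7 breaks. In kind, the step is an acyl transfer from an acyl pyridinium ion to an alcohol, with a carboxylate taking the proton.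

What may be anticipated from this drawing alone? The forecaster saw the structures, the bonds that change, the method and the questions, but no number. The forecaster pictured a tightly bound ion pair as the reactant. The forecaster reasoned that the acyl pyridinium ion should be a very good electrophile. The pyrrolidine was thought to reduce that electrophilicity by delocalising the positive charge. The isopropyl group and the secondary carbinol should add cost as C3 becomes tetrahedral. The neutralisation of charge should help. The forecaster concluded that the barrier should lie above a simple proton shift and below an uncatalysed alcohol attack.

And the proton? The forecaster reasoned that a free alkoxide would be more basic than acetate. It expected H7 to stay on O7 until O7 had begun bonding to C3. It reasoned that this bonding would make O7 more acidic. At the transition state H7 should be shared almost evenly between O7 and O5. The forecaster expected a slight lean toward the acetate, with H7-O5 a little shorter than O7-H7.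

Against what must the saddle point be read? In the reactant, the computation shows C3-N1 at 1.45 Å at the reactant end and O7-H7 measuring 1.00 Å in the path's first minimum. In the product, it has O7-C3 of length 1.36 Å at the product end and H7-O5 measuring 0.97 Å at the product end. The optimised saddle point has O7-C3 measuring 1.96 Å and H7-O5 at 1.13 Å and C3-N1 at 1.53 Å and O7-H7 at 1.30 Å. On the acetate side, the forecast of 1.18 Å for H7-O5 turned out 0.05 Å too long. The forecast of 1.25 Å for O7-H7 came out 0.05 Å too short.

Do lengths say how much of each bond exists there? A second measure is needed, and Wiberg bond orders were computed with GFN2-xTB. Around C3, the saddle point shows a bond order of 0.35 for O7-C3 at the saddle and a bond order of 0.83 for C3-N1. Around the proton, the same structure shows a bond order of 0.52 for H7-O5 and a bond order of 0.32 for O7-H7.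

Only now can the energy be asked about. The energies and geometries were obtained with a neural network potential, OrbMol v2. The potential aims to copy ωB97M-V/def2-TZVPD. A small network taught on like steps at the potential's target DFT level adjusted the electronic energies and left the geometries unchanged. Counting starts at the minimum at the start of the path, in gas-phase electronic energy; in that minimum the molecules lie together as one complex. How high is the climb? This step has a barrier that comes to 17.5 kcal/mol. The blind guess of 11.0 kcal/mol for the barrier was 6.5 kcal/mol too low. And the balance of the whole step? The two sides are separated by an energy change of -7.9 kcal/mol from the first minimum to the last, with the products together as one complex. The start is one located arrangement of the partners, in one conformer, which need not be the lowest. The electronic energies include no zero-point energy, while a hydrogen moves in this step. The path ends with the pyridine off the carbon, and a shallow adduct in between cannot be ruled out at the reference level.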